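At the reactant end of the path stand two separate molecules, the azide `N#CC[N:1]=[N+:7]=[N-:9]` and the alkyne `CO[C:8]#[CH:3]`. In the azide, N1 carries the cyanomethyl group, N7 is the middle nitrogen with the formal positive charge, and N9 is the terminal nitrogen with the formal negative charge. In the alkyne, C8 bears the methoxy group and C3 bears the hydrogen atom. The product, `CO[c:8]1[n:9][n:7][n:1](CC#N)[cH:3]1`, is a five-membered ring made of three nitrogen atoms and two carbon atoms.

Comparison of the drawn structures fixes what has to happen. N1-C3 forms and N9-C8 forms, and these two new bonds close the ring. This pairing places the methoxy-bearing carbon next to N9 and the hydrogen-bearing carbon next to the substituted N1. C3-C8, a triple bond in the alkyne, is a ring bond in the product, and N7-N9 likewise ends as a ring bond.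

The drawings leave several matters open. Do the two new bonds change together or one after the other? Where on the path does the transition state lie? How high is the barrier, and how does its value depend on the level at which the energy is evaluated? These questions are taken up in turn while the path is followed toward the product.

Two conventions are needed for what comes next. Throughout, bond orders are Wiberg bond orders in the IAO basis and charges are IAO charges. Likewise, energies are given in electronic energy at B3LYP-D3(BJ)/def2-SVP in the gas phase, unless something else is named, and a barrier is counted from the complex of the two partners.

The order of the two ring-closing events is the natural place to start, the two ends of each partner being differently substituted. The calculation finds that along the path N1-C3 and N9-C8 change together. On the position of the saddle point, the transition state comes at 26% of the stretch of the path in which the bonds change.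

The height of that saddle point is the next quantity of interest. The path itself has a barrier in electronic energy above the complex of the two partners at B3LYP-D3(BJ)/def2-SVP in the gas phase that comes to 22.0 kcal/mol. A single-point evaluation on the same geometry yields a barrier in electronic energy above the complex of the two partners at ωB97M-V/def2-TZVP//B3LYP-D3(BJ)/def2-SVP in the gas phase that comes to 26.7 kcal/mol. The two values are set side by side as what each model delivers; nothing beyond that is shown by this case.

Beyond the saddle point, what deserves attention is the pair of nitrogen-carbon contacts in the middle region of the bond-changing stretch, together with the energy there. In the computed path, at 49% of the stretch of the path in which the bonds change the electronic energy at B3LYP-D3(BJ)/def2-SVP in the gas phase is 11.5 kcal/mol above the complex of the two partners, with N1-C3 at 1.95 Å (bond order 0.60), N9-C8 at 2.01 Å (0.58).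

What remains is the product end, where the ring is to be inspected through the same two contacts and the energy relative to the starting complex. Close to the end of the stretch, at 98% of that stretch the energy is -63.3 kcal/mol, with N1-C3 at 1.43 Å (bond order 1.16), N9-C8 at 1.41 Å (1.22).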